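`COC(=O)[N-:4][N+:3](C)=[CH2:5].c1cncc([C:6]#[CH:2])c1>>COC(=O)[N:4]1[N:3](C)[CH2:5][CH:2]=[C:6]1c1cccnc1`

`COC(=O)[N-:4][N+:3](C)=[CH2:5].COC[C:6]#[CH:2]>>COC[C:6]1=[CH:2][CH2:5][N:3](C)[N:4]1C(=O)OC`

Taken from left to right as drawn, each of the two reactions is a 1,3-dipolar cycloaddition of an azomethine imine to an alkyne.

The 3-pyridyl member and the methoxymethyl member share one molecule on the left-hand side, the azomethine imine. In it, N3 carries a methyl group and the formal positive charge and is doubly bonded to the methylene carbon C5. N3 is singly bonded to N4, which carries the formal negative charge and the methoxycarbonyl group. Beside this molecule each left-hand side has a terminal alkyne, with hydrogen on C2 and the varied group on C6. The right-hand side of each member is a single neutral molecule with a five-membered ring. Its ring runs from N4 through N3, C5, C2 and C6 and closes back on N4.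

Two bonds are new on the right-hand side: C5-C2 and N4-C6. No bond between the labelled atoms is gone. C5-N3 drops to a single bond, and C2-C6, a triple bond on the left-hand side, stands as the ring's double bond on the right-hand side. The formal charges on N3 and N4 are gone.

The one group that is changed is the substituent on C6: a 3-pyridyl group in the 3-pyridyl member, a methoxymethyl group in the methoxymethyl member. On both sides of each reaction it sits directly on C6, an atom whose bonds change. On the left-hand side C6 is an alkyne carbon, and on the right-hand side it is the ring carbon joined to N4.

Neither the kind of energy nor the medium changes: each number is an electronic reaction energy in the gas phase; the four numbers rest on the structures optimised at B3LYP-D3(BJ)/def2-SVP; for both members the reaction energy is taken between the separate, relaxed molecules of the two sides, right-hand side less left-hand side; lower means more negative or less positive, and a lower member is named only where the two differ by more than 1.0 kcal/mol.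

At B3LYP-D3(BJ)/def2-SVP the 3-pyridyl member shows a reaction energy of -66.6 kcal/mol, the methoxymethyl member one of -70.1 kcal/mol: a difference of 3.5 kcal/mol, and the methoxymethyl member lies lower.

At ωB97M-V/def2-TZVP the reaction energy of the 3-pyridyl member is -65.8 kcal/mol and that of the methoxymethyl member -68.4 kcal/mol; the methoxymethyl member's reaction energy is the lower of the two, by 2.6 kcal/mol.

Subtracting the 3-pyridyl member's reaction energy from the methoxymethyl member's gives the energy of a formal exchange: the methoxymethyl member's reaction forwards, the 3-pyridyl member's backwards.

Between B3LYP-D3(BJ)/def2-SVP and ωB97M-V/def2-TZVP the shifts in reaction energy are +0.8 kcal/mol for the 3-pyridyl member, +1.7 kcal/mol for the methoxymethyl member; the difference was -3.5 kcal/mol and becomes -2.6 kcal/mol: a change of 0.9 kcal/mol.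

The count for this class covers 263 pairs built from 257 reactions: a pair's difference changes by a median of 0.5 kcal/mol, against 1.8 kcal/mol for a reaction energy alone, both as sizes; in eight pairs out of ten the change is 0.9 kcal/mol or less; ranking is possible at B3LYP-D3(BJ)/def2-SVP for 197 pairs: at ωB97M-V/def2-TZVP the ranking comes out the same in 190, opposite in none, too close to call in 7; this pair is one of the pairs counted for the class.

On a further pair from this class, estimate the difference at ωB97M-V/def2-TZVP by the one at B3LYP-D3(BJ)/def2-SVP; eight times out of ten the two lie within 0.9 kcal/mol; the ranking is kept in 190 of 197 ranked pairs; for a single reaction energy the median shift is 1.8 kcal/mol: at least twice a difference's 0.5 kcal/mol; the 0.9 kcal/mol reflects how the differences scatter, not how accurate either level is.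

In this pair the difference changes by 0.9 kcal/mol, within the rule's 0.9 kcal/mol; the ranking is the same both times: the methoxymethyl member lies lower at B3LYP-D3(BJ)/def2-SVP and at ωB97M-V/def2-TZVP.

How often such an estimate holds was counted on some computed cases of the class; for further cases it may hold less often.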